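`C[N+:8]([C-:4](c1ccncc1)[CH:7]=[CH2:9])=[CH2:1]>>C[N:8]1[C:4](c2ccncc2)=[CH:7][CH2:9][CH2:1]1`

`C[Si](C)(C)[C-:4]([CH:7]=[CH2:9])[N+:8](C)=[CH2:1]>>C[Si](C)(C)[C:4]1=[CH:7][CH2:9][CH2:1][N:8]1C`

The two reactions drawn here belong to one class: read from left to right, each is a 1,5-electrocyclisation of a C-vinyl azomethine ylide.

What stays the same in both: the open chain C1, N8, C4, C7, C9, with a methyl group on N8. Both reactants are drawn with a plus charge on N8 and a minus charge on C4. C1 is a methylene end, double-bonded to N8. C4 carries a vinyl arm, with C7 as its inner carbon and C9 as its terminal methylene. The ring closure joins the two chain ends: C1-C9 forms, and no bond breaks as drawn. In the same step, N8-C1 drops to a single bond, C7-C9 drops to a single bond, and C4-C7 rises to a double bond. Neither formal charge remains in the drawn products.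

The one group that changes sits on C4. The 4-pyridyl member has a pyridine ring there, attached through the ring carbon opposite the ring nitrogen. The trimethylsilyl member has a silicon there, bearing three methyl groups. C4 is neither end of the new bond: it stands two bonds from C1 through N8 and two bonds from C9 through C7.

Each product is a neutral five-membered ring holding one nitrogen and one carbon-carbon double bond. The changed group stays on C4, now a ring atom bonded to N8.

No structure is optimised anew for the other kind of energy: geometries and harmonic frequencies are those of B3LYP-D3(BJ)/def2-SVP; every barrier below is computed at B3LYP-D3(BJ)/def2-SVP in the gas phase; both members' barriers are counted from the reactant at its lowest located minimum; which barrier is the lower is said only for gaps over 1.0 kcal/mol; a free energy here means 298.15 K and an ideal gas at 1 atm for every molecule.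

In electronic energy the barrier is 10.8 kcal/mol for the 4-pyridyl member and 9.2 kcal/mol for the trimethylsilyl member; between the two lies a gap of 1.6 kcal/mol, the trimethylsilyl member being the lower.

The 4-pyridyl member comes to a barrier of 10.7 kcal/mol in free energy, the trimethylsilyl member to one of 8.6 kcal/mol: the trimethylsilyl member has the lower one, by 2.1 kcal/mol.

The barriers move by -0.1 kcal/mol for the 4-pyridyl member and by -0.6 kcal/mol for the trimethylsilyl member between electronic energy and free energy: the gap (the trimethylsilyl member's barrier less the 4-pyridyl member's) goes from -1.6 kcal/mol to -2.1 kcal/mol and so moves by 0.5 kcal/mol.

With 123 pairs of 79 reactions of this class counted, the sizes of the moves have these medians: 0.3 kcal/mol for a barrier, 0.3 kcal/mol for a gap; for eight of ten gaps the move is 0.6 kcal/mol or less; among the 61 pairs with a called gap in electronic energy the order is the same in free energy for 58, the other way round for none and too close to call for 3; this pair is among those counted.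

For a further pair of this class, carry the gap over from electronic energy to free energy unchanged and allow 0.6 kcal/mol, which covers eight cases of ten; a barrier by itself moves by 0.3 kcal/mol in the median, no further than a gap (0.3 kcal/mol); what is counted is how the change of the kind of energy carries through a pair, not the error of the harmonic treatment.

Worked on this pair: a move of 0.5 kcal/mol, within the 0.6 kcal/mol that eight of ten keep; the pair's order holds: the trimethylsilyl member has the lower barrier in electronic energy and in free energy.

How often such an estimate holds was counted on some computed cases of the class; for further cases it may hold less often.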